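In `C1CC1[N+:8](=[CH2:9])[O-:2].FC(F)(F)[N:6]=[CH2:7]>>FC(F)(F)[N:6]1[O:2][N:8](C2CC2)[CH2:9][CH2:7]1`, the bonds that have to be made are C9-C7 and O2-N6, and no bond has to be broken outright: C9-N8 drops to a single bond, and C7-N6 drops to a single bond. As drawn, from left to right, this step is a 1,3-dipolar cycloaddition of a nitrone to an imine. This way round is one of two ways in which these two partners could add; calculation alone does not settle which way such partners take in an experiment. On the left stands the nitrone. Its N8 carries a formal positive charge and has three bonded neighbours: O2, which carries a formal negative charge; the methylene carbon C9, joined by a double bond; and a cyclopropyl group. Beside it stands the imine, in which the methylene carbon C7 is joined by a double bond to N6, and N6 bears a trifluoromethyl group. The new connections pair C9 with C7 and O2 with N6. On the right stands a single neutral molecule. Its ring is saturated and five-membered, with two nitrogens, one oxygen and two carbons. From N6 the ring runs through O2, N8, C9 and C7 and back to N6. O2 now stands between the two nitrogens, and the formal charges on N8 and O2 are gone. The comparison is of electronic energies in the gas phase; the geometries come from B3LYP-D3(BJ)/def2-SVP and stay the same at both levels; reaction energies are differences between the separate, relaxed molecules of the two sides. For this step the calculation gives a reaction energy of -0.4 kcal/mol at B3LYP-D3(BJ)/def2-SVP and of -2.9 kcal/mol at ωB97M-V/def2-TZVP: a shift of -2.5 kcal/mol. For this class (73 counted steps), the median shift is -2.9 kcal/mol and eight of ten fall between -5.4 kcal/mol and -1.5 kcal/mol; not among those counted, this step lies inside that span. For a further step of this class, its reaction energy at B3LYP-D3(BJ)/def2-SVP less 2.9 kcal/mol stands for the one at ωB97M-V/def2-TZVP, usually to within 2.5 kcal/mol (how far that span reaches from its median); it is the shift's spread that the margin measures: how near either level comes to the true value is another matter. For this step the rule yields -0.4 kcal/mol less 2.9 kcal/mol, that is -3.3 kcal/mol; at ωB97M-V/def2-TZVP the calculation gives -2.9 kcal/mol; the two values lie 0.4 kcal/mol apart, inside the margin.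

How often such an estimate holds was counted on some computed cases of the class; for further cases it may hold less often.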